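How does this step run, `N[C:5](=[C:2]=[CH2:9])[NH2:7]>>N[C:5]#[C:2][CH2:9][NH2:7]`, and what does it cost?

Let us begin with what a forecaster could see. It had the drawing, the list of bonds that change, the level of theory and the medium. It could not see a single number from the calculation. You can read the same things off the drawing yourself. C5 carries two amino groups and is double-bonded to C2, and C2 is double-bonded to the methylene end, C9. N7 is the one nitrogen that moves, and the other amino group stays on C5. So C9-N7 forms and N7-C5 breaks. C5-C2 rises to a triple bond, and C9-C2 drops to a single bond.

Now follow the forecaster's thinking. The forecaster pictured a ring of four atoms with N7 partly bonded to C5 and C9 at once. It reasoned that sliding across a linear cumulene would be awkward, on the mistaken premise that the orbitals left and joined would lie in perpendicular planes; in this allene the N7-C5 σ bond and the p orbital on C9 lie in the same plane. The forecaster thought that the lone pair of N7 could ease the shift by donating into the carbon it approached. It reasoned that the second amino group on C5 would stabilise the reactant through conjugation with the cumulene. It argued that the bridged geometry and the lost conjugation between the two nitrogens would outweigh the help from the lone pair. From all this the forecaster guessed a figure for the barrier.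

For the geometry, the forecaster expected a nearly symmetric bridge with partial bonds of similar length. It reasoned that N7-C5 would be stretched well beyond its reactant length. It judged that C9-N7 would still be long, since forming the bond to a terminal cumulene carbon would trail the cleavage at the doubly substituted carbon. The forecaster concluded that a skeleton midway between bent allene and linear alkyne would make the transition state central.

Now we can turn to the calculation, and take the cost of the step to begin with. Energies are given in electronic energy at ωB97M-V/def2-TZVP//B3LYP-D3(BJ)/def2-SVP in the gas phase, unless something else is named, and a barrier is counted from the minimum at the reactant end of the path. In the calculation, the barrier in electronic energy above the minimum at the reactant end of the path in the gas phase, always with the saddle point and the minima on both sides as optimised at B3LYP-D3(BJ)/def2-SVP, comes to 71.3 kcal/mol at B3LYP-D3(BJ)/def2-SVP, 71.7 kcal/mol at M06-2X/def2-TZVP and 68.9 kcal/mol at ωB97M-V/def2-TZVP. The blind forecast of 55.0 kcal/mol for the barrier in electronic energy above the minimum at the reactant end of the path at ωB97M-V/def2-TZVP//B3LYP-D3(BJ)/def2-SVP in the gas phase lies 13.9 kcal/mol under the calculated value. For the step as a whole, the two ends of the path are separated by a 10.4 kcal/mol reaction energy in electronic energy between the minima at the two ends of the path at ωB97M-V/def2-TZVP//B3LYP-D3(BJ)/def2-SVP in the gas phase.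

Next, look at the geometry, one bond at a time. The breaking bond begins with an N7-C5 distance of 1.41 Å at the reactant end of the path. The optimised transition state then has an N7-C5 distance of 1.55 Å at the transition state. The forecast of 1.85 Å for N7-C5 is 0.30 Å longer than the calculated value. The new bond finishes with a C9-N7 distance of 1.47 Å at the product end of the path, and the saddle structure on the way there has a C9-N7 distance of 1.88 Å at the transition state. The forecast of 1.95 Å for C9-N7 is 0.07 Å longer than the calculated value and counts as a hit. The bridge, though, is less symmetric than the forecaster expected.

One convention matters for what comes next: by bond order is meant the Wiberg bond order in the IAO basis, by charge the IAO charge, at B3LYP-D3(BJ)/def2-SVP. The methylene end shows a charge of -0.30 e on C9 at the reactant end of the path and a charge of -0.06 e on C9 at the transition state. The migrating nitrogen shows a charge of -0.51 e on N7 at the reactant end of the path and a charge of -0.42 e on N7 at the transition state. Around that nitrogen the computed structure has a C9-N7 bond order of 0.56 and an N7-C5 bond order of 0.84. Along the carbon skeleton it has a C9-C2 bond order of 1.32 and a C5-C2 bond order of 1.83.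

How far have the two bonds to nitrogen come by this point? C9-N7 has made 53% of its change in bond order, and N7-C5 has made 23% of its change in bond order. On average the two forming and breaking bonds stand at 38% of their change in bond order. The path has a single stage, and along the path C9-N7 changes before N7-C5. So the guess that forming C9-N7 would trail the cleavage of N7-C5 does not hold. The blind forecast that the transition state would be central does not hold: this is an early transition state.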